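On seeing `C[C:6](C)([N:3]=O)[C:2](=O)[OH:7]`, the forecaster thought of a fragmentation in which C6, C2, O7 and N3 would stand in a four-membered arrangement at the transition state. The drawn structures fix what has to change. In the reactant, C6 carries two methyl groups, the nitroso group through N3, and the carboxyl carbon C2; O7 is the hydroxyl oxygen on C2. On the product side stand `C[C:6](C)=[C:2]=O` and `O=[N:3][OH:7]`. The bond C6-N3 breaks, the bond C2-O7 breaks, and the bond O7-N3 forms. The bond C6-C2, drawn single in the reactant, rises to a double bond in the ketene product.

On the barrier, the forecaster reasoned that a cumulene would be costly to make at the expense of a carboxylic acid. It reasoned further that the new bond to nitrogen would be weak and would repay only part of that cost. The forecaster argued that a four-centre arrangement should add to the barrier, and that breaking the carbon-oxygen bond of the acid should add again. Two features were expected to soften this. The forecaster judged the bond between a tertiary carbon and a nitroso nitrogen to be unusually weak. It thought as well that the nitroso nitrogen could accept a lone pair from O7. From these considerations the forecaster concluded that the barrier should lie below those of four-centre eliminations that break strong bonds.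

On the geometry, the forecaster reasoned that the energetic cost of the products should place the transition state near them. The forecaster expected C6-N3 to be greatly stretched, because in its view the nitroso group would have to swing from C6 toward O7. The forecaster expected C2-O7 to be lengthened as well, with C2 pictured as taking on ketene-like character. It reasoned that O7 would remain partly bound to C2, since the oxygen should bridge C2 and N3. With both breaking bonds so extended, the forecaster judged that the transition state would be late.

The RGD1 data set gives the saddle point and the energies: electronic energies at B3LYP-D3/TZVP in the gas phase, each side as the set optimised it, each molecule on its own. Ours, on the set's geometries, are the bond orders (Wiberg, IAO basis) and the IAO charges, at B3LYP-D3(BJ)/def2-SVP. The set assigned the saddle point to this reaction with a trained classifier, and it reports no path followed from it at a DFT level.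

The geometry of the four-membered ring comes before the energies. For the bond between the quaternary carbon and the nitroso nitrogen, the optimised saddle point has a C6-N3 distance of 2.57 Å at the transition state. The forecast of 2.20 Å for C6-N3 is 0.37 Å shorter than the calculated value. The carboxyl carbon and its hydroxyl oxygen show a C2-O7 distance of 2.07 Å. On this second breaking bond, the forecast of 1.95 Å for C2-O7 is 0.12 Å shorter than the calculated value and counts as a hit. The forming contact completes the ring with an O7-N3 distance of 1.81 Å.

The bond orders describe the same picture in another measure. In the comparison of the two breaking bonds, the bond order of C2-O7 at the transition state, 0.26, is larger than that of C6-N3, 0.19. The new bond appears as O7-N3 with a bond order of 0.58 at the transition state, and the ketene carbon-carbon bond as C6-C2 with a bond order of 1.46. Expressed as shares of each bond's change between reactant and products, C6-N3 has made 81% of its change in bond order, and C2-O7 has made 76% of its change in bond order. For the forming bond, O7-N3 has made 52% of its change in bond order. On average the three forming and breaking bonds stand at 70% of their change in bond order. As to where the saddle point stands between the two sides, the blind forecast that the transition state would be late holds: this is a late transition state.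

The energies remain. Between the reactant and the two products the data set has a reaction energy of 40.5 kcal/mol. For the back reaction, the recombination of ketene and nitrous acid, there is a reverse barrier of 12.9 kcal/mol above the separate products. In the forward direction the calculation finds a 53.4 kcal/mol barrier above the reactant. The blind forecast of 58.0 kcal/mol for the barrier lies 4.6 kcal/mol over the calculated value.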